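Bonds to make and break in `O=[C:8]=[C:3](C1CCC1)/[CH:1]=[CH:4]\[CH:5]=[CH2:7]>>O=[C:8]1[CH2:7][CH:5]=[CH:4][CH:1]=[C:3]1C1CCC1`: make C8-C7, break none. As drawn, from left to right, this step is a six-electron ring closure of a dienylketene to a cyclohexa-2,4-dienone. On the left is a ketene on an open chain. C8 carries the oxygen and is double-bonded to C3, and C3 carries a cyclobutyl group and C1. C1 is double-bonded to C4, drawn cis with C3 and C5 on the same side. C4 is joined to C5, and C5 is double-bonded to C7, a methylene. Each of C1, C4 and C5 carries one hydrogen. At the two ends of the new bond, C8 bears no hydrogen and C7 bears two. On the right is a cyclic ketone. Its ring has six carbons, in the order C8, C7, C5, C4, C1, C3. C8 is a ring carbonyl carbon, flanked by C7, a ring methylene, and by C3, which bears the cyclobutyl group. Going through the drawn bonds one by one: C8-C3 drops to a single bond. C3-C1 rises to a double bond. C1-C4 drops to a single bond. C4-C5 rises to a double bond. C5-C7 drops to a single bond. Each reaction energy is taken between the reactant and the product, each at its lowest located minimum; electronic energies in the gas phase are used throughout; the geometries come from B3LYP-D3(BJ)/def2-SVP and stay the same at both levels. This step's reaction energy is -29.8 kcal/mol at B3LYP-D3(BJ)/def2-SVP and -26.4 kcal/mol at B3LYP-D3(BJ)/def2-TZVP; the shift is +3.4 kcal/mol. In this class, with 127 steps counted, the same change of level shifts the reaction energy by +3.3 kcal/mol in the median, by +2.5 kcal/mol to +4.2 kcal/mol in eight of ten; among those counted, this step lies inside that span. On a further step of the class, its reaction energy at B3LYP-D3(BJ)/def2-SVP plus 3.3 kcal/mol stands for the one at B3LYP-D3(BJ)/def2-TZVP, give or take 0.9 kcal/mol (how far that span reaches from its median); the margin is on the shift between the two levels alone, not on how accurate either level is. Worked on this step, -29.8 kcal/mol plus 3.3 kcal/mol makes -26.5 kcal/mol; at B3LYP-D3(BJ)/def2-TZVP the calculation gives -26.4 kcal/mol; the difference, 0.1 kcal/mol, is inside the margin.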